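A forecaster working from the structures alone could see the reacting atoms, the bonds that change, the level and the medium; it could see no number of the calculation. The reaction as drawn is `COC/[CH:8]=[S+:9]/[O-:6].C[C:3]#[C:7]c1ccoc1>>COC[C@H:8]1[S:9][O:6][C:3](C)=[C:7]1c1ccoc1`. The step drawn here, read from left to right, is a 1,3-dipolar cycloaddition of a sulfine (a thiocarbonyl oxide) to an alkyne. Partner A is `COC/[CH:8]=[S+:9]/[O-:6]`, which bears O6, C8 and S9, and partner B is `C[C:3]#[C:7]c1ccoc1`, which bears C3 and C7.

Partner A carries a methoxymethyl group on C8, and C8 is joined to S9, which bears O6. Partner B carries a methyl group on C3 and a furan ring on C7, with a triple bond between these two carbons. In the product C8 is bonded to C7 and O6 is bonded to C3, so a five-membered ring closes through S9. Two bonds form, C8-C7 and O6-C3. C8-S9 drops to a single bond, and C3 and C7 remain joined by a double bond.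

The forecaster reasoned that C8 would be the nucleophilic end of the dipole, probably mistakenly, since in a sulfine that end is usually the oxygen. It thought that the formal negative charge on O6 would spread through sulfur onto that carbon. It also mistook the furan ring on C7 for an acceptor of electron density through conjugation; furan is a π donor, and an acceptor there would make C3, not C7, the electrophilic carbon. The forecaster expected the C8-C7 contact to develop first and to be the shorter forming bond at the transition state. It argued that the oxygen end would be less polarizable and that the methyl group would leave C3 only weakly electrophilic. The forecaster expected the O6-C3 contact to trail well behind, in a clearly asynchronous transition state. The forecaster judged sulfines to be sluggish dipoles. It thought alkynes poorer partners than alkenes because the forming ring would have to bend the linear unit. The forecaster reasoned that the aryl activation of the alkyne would work against both handicaps, and from that balance it inferred a figure for the barrier. The forecaster also reasoned that a strongly exothermic addition should have only partial bond formation at its transition state, and that this would make the transition state central rather than late.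

The calculation locates a saddle point with a single imaginary frequency of 424i cm-1, and the path has a single stage. The reacting atoms form a ring of five atoms at this transition state.

Start with the new carbon-carbon contact. The optimised structure has a C8-C7 distance of 2.28 Å at the transition state. The forecast of 2.15 Å for C8-C7 was 0.13 Å too short, which counts as a hit. The same bond then settles at a C8-C7 distance of 1.52 Å at the product end of the path.

The carbon-oxygen contact comes next. The optimised structure holds an O6-C3 distance of 2.09 Å at the transition state. The forecast of 2.45 Å for O6-C3 was 0.36 Å too long. The guess that C8-C7 would be the shorter forming bond at the transition state does not hold. Ring closure then brings an O6-C3 distance of 1.36 Å at the product end of the path.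

A second measure of the reacting bonds comes from the electrons. By bond order is meant the Wiberg bond order in the IAO basis, by charge the IAO charge, at B3LYP-D3(BJ)/def2-SVP. Among the bonds already present, the calculation has a C8-S9 bond order of 1.35 at the transition state, a C7-C3 bond order of 2.36 and an S9-O6 bond order of 1.13. What of the two new bonds? The bond order of C8-C7 at the transition state, 0.31, and that of O6-C3, 0.32, are about the same. C8-C7 stands at 31% of its change in bond order at the transition state, and O6-C3 stands at 29% of its change in bond order. In the imaginary mode, C8-C7 makes up 48% of the stretching of the two forming bonds in the imaginary mode, and O6-C3 makes up 52% of the stretching of the two forming bonds in the imaginary mode. Along the path C8-C7 and O6-C3 change together. The transition state is thus more synchronous than in the forecast, which had O6-C3 trailing well behind. On average the two forming bonds stand at 30% of their change in bond order at the transition state. The blind forecast that the transition state would be central does not hold: the transition state is early.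

Where do the frontier orbitals of the two partners lie? Partner A has the HOMO of partner A at -7.1 eV at B3LYP-D3(BJ)/def2-SVP and the LUMO of partner A at -2.3 eV at B3LYP-D3(BJ)/def2-SVP. Partner B has the HOMO of partner B at -6.1 eV at B3LYP-D3(BJ)/def2-SVP and the LUMO of partner B at -0.3 eV at B3LYP-D3(BJ)/def2-SVP. The gap from the HOMO of partner A to the LUMO of partner B at B3LYP-D3(BJ)/def2-SVP, 6.8 eV, is larger than the gap from the HOMO of partner B to the LUMO of partner A at B3LYP-D3(BJ)/def2-SVP, 3.7 eV. How much charge has moved between the partners? Partner B has given up 0.06 e of charge at the transition state, and partner A has taken up 0.06 e of charge at the transition state.

The energies remain. Barriers are counted from the separated molecules; unless something else is named they are given in electronic energy, in the gas phase, at ωB97M-V/def2-TZVP//B3LYP-D3(BJ)/def2-SVP. The step as a whole comes to a reaction energy of -52.8 kcal/mol in electronic energy between the separate, relaxed molecules of the two sides at ωB97M-V/def2-TZVP//B3LYP-D3(BJ)/def2-SVP in the gas phase. In the calculation, going from the gas phase to the SMD (solvation model based on density) continuum model of toluene at B3LYP-D3(BJ)/def2-SVP, in electronic energy, raises the barrier, counted from the separated molecules, by 2.5 kcal/mol. Likewise, going from the gas phase to the SMD (solvation model based on density) continuum model of acetonitrile at B3LYP-D3(BJ)/def2-SVP, in electronic energy, raises the barrier, counted from the separated molecules, by 3.8 kcal/mol. How high is the barrier itself? With the saddle point and the minima on both sides kept as optimised at B3LYP-D3(BJ)/def2-SVP, the barrier in electronic energy above the separated molecules in the gas phase comes to 11.0 kcal/mol at B3LYP-D3(BJ)/def2-SVP, 20.3 kcal/mol at B3LYP/6-31G(d), 14.9 kcal/mol at M06-2X/6-31G(d), 22.2 kcal/mol at M06-2X/def2-TZVP and 21.2 kcal/mol at ωB97M-V/def2-TZVP. The blind forecast of 21.0 kcal/mol for the barrier in electronic energy above the separated molecules at ωB97M-V/def2-TZVP//B3LYP-D3(BJ)/def2-SVP in the gas phase was 0.2 kcal/mol too low, which counts as a hit.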